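`CN(CCC(=O)c1ccccc1)CC[C:1](c1ccccc1)=[O:6].[RuH2:3]<-1<-2(<-[P](C(C)C)(C(C)C)CC[NH:4]2CC[P]1(C(C)C)C(C)C)<-[C-]#[O+]`

The pincer on Ru3, its carbon monoxide, the other hydride on Ru3, the phenyl group on C1 and the methylamino chain with the phenyl ketone at its far end all remain in place across this step.

`CN(CCC(=O)c1ccccc1)CC[C:1](c1ccccc1)=[O:6].[RuH2:3]<-1<-2(<-[P](C(C)C)(C(C)C)CC[NH:4]2CC[P]1(C(C)C)C(C)C)<-[C-]#[O+]>>CN(CCC(=O)c1ccccc1)CC[C@@H:1](c1ccccc1)[O-:6].[RuH+:3]<-1<-2(<-[C-]#[O+])<-[NH:4](CC[P]2(C(C)C)C(C)C)CC[P]1(C(C)C)C(C)C`

What happens here is the shift of a hydride from a pincer complex of ruthenium to a carbonyl group, as far as the ion pair. As drawn, C1-H3 forms, and Ru3-H3 breaks. Coordinates and energies rest on the neural network potential OrbMol v2. In the starting complex Ru3 carries carbon monoxide and an amine pincer with two diisopropylphosphino arms, and the other hydride completes the set of groups on the metal. N4 of the pincer carries H4. At the start the two molecules form one complex.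

The forecaster saw the drawing, the kind of step, the method and a note on the starting form, but no number. The forecaster judged H3 loosely held and very hydridic, with the other hydride on Ru3 acting as a strong donating partner. It reasoned that the electron-rich phosphine arms added to this push, that carbon monoxide only partly offset it, and that the transfer was therefore easy and its saddle early. It expected H4 on N4 to hold O6 throughout, polarising the carbonyl and stabilising the charge building on O6. It judged the aryl ketone moderately electrophilic and counted a small cost for the conjugation lost on transfer. It reasoned that the isopropyl groups and the long amino chain mainly affected the approach. It judged charge separation costly in the gas phase, but expected a tightly held pair beside the cationic metal fragment, and with it a moderately uphill step and a low barrier. For the saddle it expected only moderate stretching of Ru3-H3, and it reasoned that the late character of the ion pair drew the geometry somewhat toward the product.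

How far has H3 travelled at the saddle? Ru3-H3 is 1.78 Å at the top of the barrier, and C1-H3 is 1.68 Å at the top of the barrier. On Ru3-H3 in the transition structure the forecaster named 1.82 Å, which is 0.04 Å too long. The guess for C1-H3 at the saddle, 1.62 Å, turned out 0.06 Å too short. What holds the carbonyl oxygen during the transfer? O6···H4 comes to 1.82 Å at the top of the barrier, and N4-H4 is 1.03 Å at the top of the barrier. The angle N4-H4-O6 is 158° at the top of the barrier. O6-C1 reads 1.25 Å at the top of the barrier, and the angle Ru3-H3-C1 measures 140° at the top of the barrier. Ru3-N4 stands at 2.18 Å at the top of the barrier.

OrbMol v2 imitates ωB97M-V/def2-TZVPD; a small network taught at that level on like steps corrected the electronic energies. The electronic energies include no zero-point energy, while a hydrogen moves in this step. The scale is gas-phase electronic energy, from the starting form. The path crosses a saddle point 11.6 kcal/mol above the start. The start is one located arrangement of the partners, in one conformer, which need not be the lowest. The guess for the barrier, 9.0 kcal/mol, lay 2.6 kcal/mol too low. The end lies 5.6 kcal/mol above the start. The guess for end minus start, 5.0 kcal/mol, proved 0.6 kcal/mol too low. The drawn end puts the negative charge on O6 and the positive charge on the ruthenium fragment. The step ends at an ion pair, in which O6 is held by H4 on N4. The drawing omits it, but at the end H3 is still held by Ru3 as well. Bond lengths at the start and the end are left out, as too few were checked.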